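Question: for the step `c1(nn2c(c1)[n:3]cc(c2O)C(OCC)=O)C.[Br:5][CH2:1]C=C>>C(OC(=O)c1c[n+:3]([CH2:1]C=C)c2n(nc(C)c2)c1O)C.[Br-:5]`, what does the transition state look like, and how high does the barrier lie?

The substrate is a fused pair of rings, one six-membered and one five-membered. N3 lies in the ring that also carries the ester group and the hydroxy group. N3 bears no hydrogen and no substituent; its two ring neighbours are a carbon with one hydrogen and the carbon shared by both rings. Beside that hydrogen-bearing carbon stands the carbon with the ester group, and beside that the carbon with the hydroxy group. The methyl group sits on the five-membered ring. In the allyl bromide, C1 carries Br5, two hydrogens and the vinyl group.

Two bonds change: N3-C1 forms and C1-Br5 breaks. The product side holds a cation with a formal positive charge on N3, and a bromide anion. In kind, the step is a substitution of halide by the ring nitrogen of a pyridine-type heteroarene.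

What are the two bond lengths on either side of the transition state? The optimised structures have C1-Br5 measuring 1.96 Å at the reactant end of the path, and N3-C1 at 1.47 Å in the path's last minimum. How long are the two bonds at the saddle point itself? The calculation has 1.88 Å for N3-C1 and 2.62 Å for C1-Br5 at the saddle point.

How far has each bond changed there? For this question, the charges and the Wiberg bond orders stem from GFN2-xTB. The structure has N3-C1 with a bond order of 0.42 in the transition structure and C1-Br5 with a bond order of 0.39.

Which partner gives up electrons? The substrate has given up charge at the transition state, and the allyl bromide has taken up charge at the transition state.

How high is the climb? On energies, numbers mean gas-phase electronic energy, counted from the separated molecules, unless said otherwise. The origin of both geometries and energies is a neural network potential named OrbMol v2. The step comes out with a barrier of 28.6 kcal/mol. The barrier comes from one starting conformer. The potential was trained to match ωB97M-V with def2-TZVPD.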